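In `CNC(=O)[C@H]1C[C@@H:6]2[N:4]=[N:3][C@H:8]1[CH:7]=[N:5]2>>CNC(=O)[C@H]1C[CH:6]=[N:5][CH:7]=[CH:8]1.[N:3]#[N:4]`, the reacting atoms belong to a bridged ring system. C8 carries a hydrogen and is bonded to N3, to C7 and to the ring carbon that bears the amide group. C6 also carries a hydrogen and is bonded to N4, to N5 and to a ring methylene carbon. N3 and N4, joined by a double bond, form one bridge between C8 and C6. C7 and N5, also joined by a double bond, form a second bridge, and the methylene carbon and the amide-bearing carbon form the third. The amide group stands on no reacting atom. C8-N3 and N4-C6 are the two bonds that break. N3 and N4 leave as dinitrogen, with N3-N4 rising to a triple bond, and a single ring that holds N5 remains. In that ring, C8-C7 rises to a double bond, C6-N5 rises to a double bond and N5-C7 drops to a single bond.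

As drawn, from left to right, this step is a retro-Diels-Alder loss of dinitrogen from the bridged adduct of an azine and an alkene or allene.

How high is the saddle point above `CNC(=O)[C@H]1C[C@H]2N=C[C@@H]1N=N2`? The figure needs a convention: what follows is electronic energy at ωB97M-V/def2-TZVP on geometries from B3LYP-D3(BJ)/def2-SVP in the gas phase, with each barrier counted from the reactant at its lowest located minimum, wherever nothing else is named. On that convention the calculation finds an 11.7 kcal/mol barrier in electronic energy above the reactant at its lowest located minimum at ωB97M-V/def2-TZVP//B3LYP-D3(BJ)/def2-SVP in the gas phase.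

What becomes of this number once the vibrations of the nuclei enter? Zero-point energy is the vibrational energy that a molecule retains in its lowest vibrational state. With that term included, the step has a 9.7 kcal/mol barrier in electronic energy with zero-point energy above the reactant at its lowest located minimum at ωB97M-V/def2-TZVP//B3LYP-D3(BJ)/def2-SVP in the gas phase. Going from electronic energy to electronic energy with zero-point energy at B3LYP-D3(BJ)/def2-SVP in the gas phase lowers the barrier, counted from the reactant at its lowest located minimum, by 2.0 kcal/mol.

And in the thermal quantities? The next kind is enthalpy, where the step shows a 9.9 kcal/mol barrier in enthalpy above the reactant at its lowest located minimum at ωB97M-V/def2-TZVP//B3LYP-D3(BJ)/def2-SVP in the gas phase. Free energy comes after it, and there the step shows a 9.9 kcal/mol barrier in free energy (harmonic, 1 atm) above the reactant at its lowest located minimum at ωB97M-V/def2-TZVP//B3LYP-D3(BJ)/def2-SVP in the gas phase. Going from electronic energy to free energy (harmonic, 1 atm) at B3LYP-D3(BJ)/def2-SVP in the gas phase lowers the barrier, counted from the reactant at its lowest located minimum, by 1.8 kcal/mol.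

How do the low modes enter? Treated apart, they give a 9.7 kcal/mol barrier in free energy (low modes after Grimme, 1 atm) above the reactant at its lowest located minimum at ωB97M-V/def2-TZVP//B3LYP-D3(BJ)/def2-SVP in the gas phase. Going from electronic energy to free energy (low modes after Grimme, 1 atm) at B3LYP-D3(BJ)/def2-SVP in the gas phase lowers the barrier, counted from the reactant at its lowest located minimum, by 2.0 kcal/mol.

What does the standard state do? With the change of standard state, the harmonic treatment gives a 9.9 kcal/mol barrier in free energy (harmonic, 1 M) above the reactant at its lowest located minimum at ωB97M-V/def2-TZVP//B3LYP-D3(BJ)/def2-SVP in the gas phase. The low-mode treatment gives a 9.7 kcal/mol barrier in free energy (low modes after Grimme, 1 M) above the reactant at its lowest located minimum at ωB97M-V/def2-TZVP//B3LYP-D3(BJ)/def2-SVP in the gas phase.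

What do other levels make of the very same geometries? Back in bare electronic energy, with the saddle point and the minima on both sides kept as optimised at B3LYP-D3(BJ)/def2-SVP, the barrier in electronic energy above the reactant at its lowest located minimum in the gas phase comes to 7.6 kcal/mol at B3LYP-D3(BJ)/def2-SVP, 7.6 kcal/mol at B3LYP-D3(BJ)/6-31G(d), 10.7 kcal/mol at M06-2X/6-311+G(d,p), 11.2 kcal/mol at PBE0-D3(BJ)/def2-SVP and 11.7 kcal/mol at ωB97M-V/def2-TZVP. Within one functional, in electronic energy in the gas phase, the change from B3LYP-D3(BJ)/def2-SVP to B3LYP-D3(BJ)/6-31G(d)//B3LYP-D3(BJ)/def2-SVP moves the barrier, counted from the reactant at its lowest located minimum, by 0.0 kcal/mol: the two values count as about the same. Among the other functionals, in electronic energy in the gas phase, the change from B3LYP-D3(BJ)/def2-SVP to M06-2X/6-311+G(d,p)//B3LYP-D3(BJ)/def2-SVP raises the barrier, counted from the reactant at its lowest located minimum, by 3.1 kcal/mol. Likewise, in electronic energy in the gas phase, the change from B3LYP-D3(BJ)/def2-SVP to PBE0-D3(BJ)/def2-SVP//B3LYP-D3(BJ)/def2-SVP raises the barrier, counted from the reactant at its lowest located minimum, by 3.6 kcal/mol.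

What does a continuum medium do to the barrier? At B3LYP-D3(BJ)/def2-SVP, in electronic energy, a conductor-like polarizable continuum model of acetonitrile in place of the gas phase raises the barrier, counted from the reactant at its lowest located minimum, by 1.7 kcal/mol. Next, at B3LYP-D3(BJ)/def2-SVP, in electronic energy, the SMD (solvation model based on density) continuum model of acetonitrile in place of the gas phase raises the barrier, counted from the reactant at its lowest located minimum, by 2.4 kcal/mol. The other solvent comes last: at B3LYP-D3(BJ)/def2-SVP, in electronic energy, the SMD (solvation model based on density) continuum model of toluene in place of the gas phase raises the barrier, counted from the reactant at its lowest located minimum, by 1.2 kcal/mol.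

Where does the step lead, on the way to `CNC(=O)[C@@H]1C=CN=CC1` and `N#N`? The path shows a -32.7 kcal/mol reaction energy in electronic energy between the minima at the two ends of the path at B3LYP-D3(BJ)/def2-SVP in the gas phase. The step has a -35.0 kcal/mol reaction energy in electronic energy between the minima at the two ends of the path at ωB97M-V/def2-TZVP//B3LYP-D3(BJ)/def2-SVP in the gas phase.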